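How far does the barrier of this step move between two kinds of calculation, and what do I allow for on a next step of the same kind?

Begin with the groups on the reacting atoms, as drawn in `C[CH:1]=[CH2:4].C[C:8](=O)[O:2]O>>C[C:8](=O)[CH2:4][CH:1](C)[O:2]O`. The steps classed with this one are steps that start from two molecules, taken from a public data set and computed anew; they share one pattern of bonds with it: a carbon-carbon bond forms, a carbon-oxygen bond forms, a carbon-oxygen bond breaks and a carbon-carbon double bond becomes a single bond. For the class it counts which bonds change and which of them share an atom, nothing else in the molecules; no member has more than 10 non-hydrogen atoms.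

Take the molecules one at a time. One partner is propene, `[CH2:4]=[CH:1]C`: its double bond joins C1 and C4, C1 bears a methyl group and one hydrogen, and C4 is a methylene end with two hydrogens. The other is peracetic acid, `C[C:8](=O)[O:2]O`: C8 is a carbonyl carbon that bears a methyl group and the carbonyl oxygen, and a single bond joins it to O2, which carries the hydroxyl oxygen of the peroxy unit. Each partner brings one reacting pair: propene brings C1 and C4, the acid brings C8 and O2. The new bond C8-C4 forms, and O2-C1 forms as a new bond; C8-O2 breaks, and C1-C4 drops to a single bond. At the saddle point the reacting atoms C1, C4, C8 and O2 form a ring of four atoms. In the product C8 is a ketone carbon joined through C4 to C1, and C1 bears the hydroperoxy group.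

The geometries come from B3LYP-D3(BJ)/def2-SVP; the barriers, electronic energies in the gas phase, count from the separated molecules. This step's barrier reads 43.9 kcal/mol at B3LYP-D3(BJ)/def2-SVP and 49.2 kcal/mol at ωB97M-V/def2-TZVP, a move by +5.3 kcal/mol. For that change the class's median is +5.3 kcal/mol over 179 steps computed alike; eight of ten lie between +2.7 kcal/mol and +9.2 kcal/mol; this step lies inside that span. The barrier at B3LYP-D3(BJ)/def2-SVP with the class's median added came within 3.9 kcal/mol of the barrier at ωB97M-V/def2-TZVP in eight of ten or more of these steps: allow for as much on a next step of the class. Left as it stands, this step's 43.9 kcal/mol at B3LYP-D3(BJ)/def2-SVP lies 5.3 kcal/mol from its barrier at ωB97M-V/def2-TZVP; once the median is added the distance is 0.0 kcal/mol (the sum: 49.2 kcal/mol): within the allowance. This step belongs to the 179 steps counted.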